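In `C1CC1[C:7]1=[CH:8][C@@H:6]2CC[C@H:2]1[C:1]2=[O:3]>>[O+:3]#[C-:1].C1CC1[C:7]1=[CH:2]CC[CH:6]=[CH:8]1`, two bonds have to break, C6-C1 and C2-C1, and no two atoms that are apart on the left become bonded on the right. As drawn, from left to right, this step is a cheletropic loss of carbon monoxide from a cyclic ketone to a diene. The single molecule on the left is a bridged bicyclic ketone: its carbonyl carbon C1, double-bonded to O3, forms a one-atom bridge between C6 and C2. C6 and C2 are also linked by two methylene groups and by the alkene unit of C8 and C7, with C8 bonded to C6 and C7 bonded to C2. C6 and C2 each carry one hydrogen and are drawn as stereocentres. C7 bears a cyclopropyl group, and C8 bears one hydrogen. Two molecules stand on the right. C1 and O3 leave as carbon monoxide: C1-O3 rises to a triple bond, with a formal negative charge on C1 and a formal positive charge on O3. The other product is a six-membered carbocycle, a cyclohexadiene with the cyclopropyl group on C7. In this ring, C6-C8 rises to a double bond, C7-C2 rises to a double bond, and C8-C7 drops to a single bond. All energies are electronic energies in the gas phase; one set of geometries, optimised at B3LYP-D3(BJ)/def2-SVP, serves both levels; reaction energies are differences between the separate, relaxed molecules of the two sides. At B3LYP-D3(BJ)/def2-SVP this step's reaction energy is 10.8 kcal/mol; at ωB97M-V/def2-TZVP it is 8.1 kcal/mol, a shift of -2.7 kcal/mol. For this class (454 counted steps), the median shift is -4.6 kcal/mol, with eight of ten between -6.5 kcal/mol and -3.4 kcal/mol; this step, one of those counted, lies over that span. As to a further step of the class, the reaction energy at ωB97M-V/def2-TZVP is estimated as the one at B3LYP-D3(BJ)/def2-SVP less 4.6 kcal/mol, allowing 1.9 kcal/mol, that span's farthest reach from its median; that margin is on the change of level alone. Applied to this step, the rule turns 10.8 kcal/mol into 6.2 kcal/mol (less 4.6 kcal/mol); the calculation at ωB97M-V/def2-TZVP has 8.1 kcal/mol, a gap of 1.9 kcal/mol, inside the margin; a step beyond the span's end nearer the median can still lie inside the margin, which is the span's longer side.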